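`C/[CH:9]=[CH:8]/[CH:2]=[CH:4]/Cl.N#C/[CH:6]=[CH:3]/Cl`

Let us start with the bonds. C9-C6 forms and C4-C3 forms, and these two new bonds join the ends of the diene `C/[CH:9]=[CH:8]/[CH:2]=[CH:4]/Cl` to the two alkene carbons of `N#C/[CH:6]=[CH:3]/Cl`. Inside the diene, C9-C8 drops to a single bond and C2-C4 drops to a single bond, while C8-C2 rises to a double bond. In the other molecule, C6-C3 drops to a single bond. What we draw at the end is the cyclohexene `C[C@@H:9]1[CH:8]=[CH:2][C@H:4](Cl)[C@@H:3](Cl)[C@@H:6]1C#N`, with the methyl group on C9, the cyano group on C6, and one chlorine each on C3 and C4.

At the saddle point the reacting atoms C9, C8, C2, C4, C3 and C6 form a ring of six atoms, and the approach is endo. The saddle point and the minima on both sides are optimised at B3LYP-D3(BJ)/def2-SVP in the gas phase; every further name we write on the board today is a single point on those structures.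

Now the open questions. How high is the barrier at the geometry's own level? What do the other two levels make of the same step, and which way does each shift point?

Before any energy goes on the board, our convention: energies are given in electronic energy at B3LYP-D3(BJ)/def2-SVP in the gas phase, unless something else is named, and a barrier is counted from the separated molecules. For the climb to this endo saddle point we write down a barrier in electronic energy above the separated molecules at B3LYP-D3(BJ)/def2-SVP in the gas phase that comes to 13.2 kcal/mol. For the whole step the same calculation gives a reaction energy of -43.2 kcal/mol in electronic energy between the separate, relaxed molecules of the two sides at B3LYP-D3(BJ)/def2-SVP in the gas phase.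

We move on down the board, one name at a time. Next comes a barrier in electronic energy above the separated molecules at PBE0-D3(BJ)/def2-SVP//B3LYP-D3(BJ)/def2-SVP in the gas phase that comes to 11.7 kcal/mol. As for the shift, set against B3LYP-D3(BJ)/def2-SVP, PBE0-D3(BJ)/def2-SVP//B3LYP-D3(BJ)/def2-SVP lowers the barrier, counted from the separated molecules, by 1.5 kcal/mol, both in electronic energy in the gas phase. Beside it we note a reaction energy of -51.7 kcal/mol in electronic energy between the separate, relaxed molecules of the two sides at PBE0-D3(BJ)/def2-SVP//B3LYP-D3(BJ)/def2-SVP in the gas phase.

Then the third name. Here we find a barrier in electronic energy above the separated molecules at ωB97X-D/def2-SVP//B3LYP-D3(BJ)/def2-SVP in the gas phase that comes to 18.1 kcal/mol, and for the cyclohexene side a reaction energy of -49.4 kcal/mol in electronic energy between the separate, relaxed molecules of the two sides at ωB97X-D/def2-SVP//B3LYP-D3(BJ)/def2-SVP in the gas phase. Set against B3LYP-D3(BJ)/def2-SVP, ωB97X-D/def2-SVP//B3LYP-D3(BJ)/def2-SVP raises the barrier, counted from the separated molecules, by 4.9 kcal/mol, both in electronic energy in the gas phase.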